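Groups at the reacting atoms, read straight off the drawing: `CC(=O)[N-:8][N+:1](C)=[CH2:9].C/[CH:4]=[CH:6]/C#N>>CC(=O)[N:8]1[N:1](C)[CH2:9][C@H:4](C)[C@H:6]1C#N`. As drawn, from left to right, this step is a 1,3-dipolar cycloaddition of an azomethine imine to an alkene. Left side, two molecules. The dipole is neutral overall, with a formal minus charge on N8 and a formal plus charge on N1. N8 carries an acetyl group. N1 carries a methyl group and is double-bonded to C9, a bare methylene end. The alkene is a nitrile with a trans double bond between C4 and C6: C4 carries a methyl group, C6 the cyano group. Right side, one molecule: a saturated five-membered ring with two adjacent nitrogens. Going round it: N8, N1, C9, C4, C6, back to N8. Two bonds form. C9-C4 joins the methylene end to the methyl-bearing alkene carbon, and N8-C6 joins the acetyl-bearing nitrogen to the cyano-bearing alkene carbon. C9-N1 drops to a single bond, and C4-C6 drops to a single bond. The formal charges on N8 and N1 are gone in the product. C4 and C6 are stereocentres there, each drawn with a defined configuration. Each reaction energy is the difference between the separate, relaxed molecules of the two sides: what the product side has, less what the reactant side has; the class is one in which two molecules become one; the level is B3LYP-D3(BJ)/def2-SVP in the gas phase, for geometries and harmonic frequencies too. This step has an electronic reaction energy of -37.4 kcal/mol; with zero-point energy it stands at -33.0 kcal/mol: a correction of +4.4 kcal/mol. Zero-point energy is what vibrations hold even at absolute zero; two molecules end as one, so free motion has turned into further vibrations, and the product side holds more zero-point energy. Across all classes, over 22,029 computed steps in which two molecules become one (none larger than 28 non-hydrogen atoms), the median correction is +4.5 kcal/mol, four in five from +3.4 kcal/mol to +5.6 kcal/mol; where no class is known, add 4.5 kcal/mol to the electronic reaction energy and keep a margin of 1.1 kcal/mol. That count is mostly of cycloadditions, though, and a whole class of any kind can lie outside its margin. In this class by itself 238 steps are counted: a median correction of +4.7 kcal/mol, with four in five from +4.3 kcal/mol to +5.1 kcal/mol; this step's own correction lies inside that range. For a further step of the class: add 4.7 kcal/mol to its electronic reaction energy to obtain the one with zero-point energy; margin 0.4 kcal/mol, as far as that range reaches from the median; such a margin covers the correction alone and says nothing of how accurate either reaction energy is. Worked on this step, the rule by the count of molecules gives -32.9 kcal/mol; computed: -33.0 kcal/mol; 0.1 kcal/mol apart, inside the count's margin of 1.1 kcal/mol. By the class's rule the estimate is -37.4 kcal/mol plus 4.7 kcal/mol, or -32.7 kcal/mol: a gap of 0.3 kcal/mol to the computed -33.0 kcal/mol, inside that rule's margin of 0.4 kcal/mol; on this step the rule by the count of molecules is the closer of the two.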